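The bonds that have to be made and broken in `C[N:2]=[C:7]=Nc1ccccn1.C[C:4](=[O:8])[OH:5]>>C[NH:2]/[C:7](=N/c1ccccn1)[O:8][C:4](C)=[O:5]` are N2-H5 and C7-O8, which form, and O5-H5, which breaks. As drawn, from left to right, this step is an addition of a carboxylic acid to a carbodiimide over a ring of six, giving the O-acylisourea. The carbodiimide `C[N:2]=[C:7]=Nc1ccccn1` has C7 between two nitrogens, with a double bond to each. N2 carries a methyl group, and the other nitrogen carries a pyridine ring, attached through the ring carbon next to the ring nitrogen. The acid `C[C:4](=[O:8])[OH:5]` is acetic acid: C4 bears a methyl group, a double bond to the carbonyl oxygen O8 and a single bond to the hydroxyl oxygen O5, and O5 bears H5. The two oxygens of the acid take different roles: O8 is the atom that bonds to C7, and O5 is the atom that hands H5 to N2. N2-C7 drops to a single bond. O8-C4 drops to a single bond, and C4-O5 rises to a double bond. In the product `C[NH:2]/[C:7](=N/c1ccccn1)[O:8][C:4](C)=[O:5]`, O8 links C7 to C4, N2 bears the methyl group, the former H5 and C7, and O5 is the carbonyl oxygen on C4.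

The two barriers told here count from the separated molecules; in this class two molecules meet at the saddle point; all at B3LYP-D3(BJ)/def2-SVP, geometries and harmonic frequencies too, as ideal gases at 298.15 K and 1 atm each. Three terms lead from the electronic barrier to the free energy of activation: zero-point energy, thermal enthalpy, and minus the temperature times the entropy, each as a change. A correction of +9.8 kcal/mol leads from this step's barrier of 4.4 kcal/mol in electronic energy to 14.2 kcal/mol in free energy. By itself the entropy term is +11.5 kcal/mol: two molecules that moved freely are one unit at the saddle point, and that motion is now vibration. Among 53 steps of this class the correction runs from +9.5 kcal/mol to +11.4 kcal/mol in four cases of five, with +10.4 kcal/mol as its median; the step told here lies inside that range. With only the electronic barrier of a further step in hand: add 10.4 kcal/mol, keep 1.0 kcal/mol as margin; at least four of five counted steps lay inside. Checked on this step itself: 14.8 kcal/mol from the rule, 14.2 kcal/mol from the calculation, a distance of 0.6 kcal/mol, inside the margin. This step's electronic barrier is better taken from ωB97M-V/def2-TZVP, which on the same geometries gives 11.4 kcal/mol.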